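Student: How high is the barrier of this step, and how much does the number depend on the level I read it at?

Tutor: Let us begin with the drawing: `Fc1c(F)c(F)c([N:6]=[N+:4]=[N-:5])c(F)c1F.N#CC[CH:7]=[CH2:3]>>N#CC[C@H:7]1[N:6](c2c(F)c(F)c(F)c(F)c2F)[N:4]=[N:5][CH2:3]1`. N6 is the azide nitrogen that carries the pentafluorophenyl ring, N5 is the terminal nitrogen, and N4 stands between them. C7 is the alkene carbon that carries the cyanomethyl group, and C3 is the unsubstituted methylene end. Now compare the two sides. N6-C7 forms and N5-C3 forms, which makes two new bonds. N6-N4 drops to a single bond, and C7-C3 drops to a single bond. The product holds a ring of five atoms: C7, N6, N4, N5 and C3.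

As drawn, from left to right, this step is a 1,3-dipolar cycloaddition of an azide to an alkene.

The saddle point joins these reacting atoms in a ring of five atoms. It and the minima on both sides were optimised at B3LYP-D3(BJ)/def2-SVP in the gas phase, and every other level is a single point on those geometries. So there are three questions to ask. How high is the barrier at the geometry's own level? What do the other levels give on the same structures? How far does each of them lie from the geometry's own level?

Unless the sentence names something else, read every energy as electronic energy at B3LYP-D3(BJ)/def2-SVP in the gas phase and every barrier as measured from the separated molecules. For this step the calculation finds a barrier that comes to 10.4 kcal/mol above the separated molecules, in electronic energy at B3LYP-D3(BJ)/def2-SVP in the gas phase. Let us change the basis set next: the single point on those structures has a barrier that comes to 8.7 kcal/mol above the separated molecules, in electronic energy at B3LYP-D3(BJ)/6-31G(d)//B3LYP-D3(BJ)/def2-SVP in the gas phase. Now keep the original basis set and change the functional: this single point has a barrier that comes to 10.5 kcal/mol above the separated molecules, in electronic energy at PBE0-D3(BJ)/def2-SVP//B3LYP-D3(BJ)/def2-SVP in the gas phase.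

The two ends of the reaction can be read in the same way. At the geometry's own level, the step has a -28.6 kcal/mol reaction energy between the separate, relaxed molecules of the two sides, in electronic energy at B3LYP-D3(BJ)/def2-SVP in the gas phase. The single point with the changed basis set has a -31.2 kcal/mol reaction energy between the separate, relaxed molecules of the two sides, in electronic energy at B3LYP-D3(BJ)/6-31G(d)//B3LYP-D3(BJ)/def2-SVP in the gas phase. The single point with the changed functional has a -35.9 kcal/mol reaction energy between the separate, relaxed molecules of the two sides, in electronic energy at PBE0-D3(BJ)/def2-SVP//B3LYP-D3(BJ)/def2-SVP in the gas phase.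

That leaves your second question, taken in the same order of levels. Going from B3LYP-D3(BJ)/def2-SVP to B3LYP-D3(BJ)/6-31G(d)//B3LYP-D3(BJ)/def2-SVP, in electronic energy in the gas phase, lowers the barrier, counted from the separated molecules, by 1.7 kcal/mol. For the remaining level, going from B3LYP-D3(BJ)/def2-SVP to PBE0-D3(BJ)/def2-SVP//B3LYP-D3(BJ)/def2-SVP, in electronic energy in the gas phase, moves the barrier, counted from the separated molecules, by 0.1 kcal/mol: the two values count as about the same.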